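What could a forecaster see here, and what could it not? It saw the structures, the bonds that change, the level and the medium, and it saw no number of the calculation. The step as drawn is `CC(C)[N-:9]/[N+:6](C)=[N:1]/C.Cl[C:2]#[CH:3]>>CC(C)[N:9]1[N:6](C)[N:1](C)[C:2](Cl)=[CH:3]1`. As drawn, from left to right, this step is a 1,3-dipolar cycloaddition of an azimine to an alkyne. Partner A is `C/[N:1]=[N+:6](\C)[N-:9]C(C)C`, which bears N1, N6 and N9, and partner B is `[CH:3]#[C:2]Cl`, which bears C2 and C3. Two bonds form, N1-C2 and N9-C3, and they close a ring of five atoms: N9, N6, N1, C2 and C3. Chlorine stands on C2, hydrogen on C3, and an isopropyl group on N9.

The forecaster reasoned that N9 would be the more nucleophilic end of the dipole since it carried the formal negative charge. It reasoned that the chlorine lone pairs would push density toward C2 and leave C3 as the more electrophilic end of the alkyne, a premise that is probably mistaken, since such donation enriches the far carbon, C3. The forecaster expected N9-C3 to be further advanced than N1-C2 at the transition state. It guessed a clearly shorter N9-C3 and a longer N1-C2 on those grounds. The forecaster reasoned that azimines would be reactive dipoles and that a small terminal alkyne would meet them easily. It expected the translational and rotational entropy lost on joining two molecules to add to the electronic barrier. The forecaster concluded with one value for the barrier in free energy. The forecaster pictured the ring as already organised with both forming bonds still short of their final lengths, and it concluded that the transition state would be central.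

What has to be fixed before any number can mean something? What follows is free energy (harmonic, 1 atm) at ωB97M-V/def2-TZVP on geometries from B3LYP-D3(BJ)/def2-SVP in the gas phase wherever nothing else is named, with each barrier counted from the separated molecules. By bond order is meant the Wiberg bond order in the IAO basis, by charge the IAO charge, at B3LYP-D3(BJ)/def2-SVP.

Is the passage from the two molecules to the ring a single event? The path runs in one stage. The saddle point carries a single imaginary frequency of 407i cm-1. What does the whole step yield? The calculation arrives at a -45.2 kcal/mol reaction energy in free energy (harmonic, 1 atm) between the separate, relaxed molecules of the two sides at ωB97M-V/def2-TZVP//B3LYP-D3(BJ)/def2-SVP in the gas phase.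

Next comes the price of the saddle point, beginning with what each partner pays to reach its shape there. The 14.1 kcal/mol of electronic energy to distort partner A, the 13.8 kcal/mol of electronic energy to distort partner B and the electronic interaction energy of -17.1 kcal/mol between them add up to the barrier of 10.8 kcal/mol in electronic energy above the separated molecules at B3LYP-D3(BJ)/def2-SVP in the gas phase. How high is the pass once free energy is counted? The computed answer is a 27.3 kcal/mol barrier in free energy (harmonic, 1 atm) above the separated molecules at ωB97M-V/def2-TZVP//B3LYP-D3(BJ)/def2-SVP in the gas phase. The blind forecast of 20.0 kcal/mol for the barrier in free energy (harmonic, 1 atm) above the separated molecules at ωB97M-V/def2-TZVP//B3LYP-D3(BJ)/def2-SVP in the gas phase lies 7.3 kcal/mol under the calculated value.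

Which pair of frontier orbitals lies closer? The gap from the HOMO of partner A to the LUMO of partner B at B3LYP-D3(BJ)/def2-SVP, 6.5 eV, is smaller than the gap from the HOMO of partner B to the LUMO of partner A at B3LYP-D3(BJ)/def2-SVP, 6.9 eV. And where has the charge gone at the saddle point? Partner A has given up 0.14 e of charge at the transition state, and partner B has taken up 0.14 e of charge at the transition state.

What do the two forming bonds measure at that point? The optimised structure has N1-C2 measuring 2.13 Å at the transition state. The forecast of 2.40 Å for N1-C2 is 0.27 Å longer than the calculated value. The second forming bond appears with N9-C3 measuring 2.23 Å. The forecast of 2.10 Å for N9-C3 is 0.13 Å shorter than the calculated value and counts as a hit. But the guess that N9-C3 would be clearly shorter than N1-C2 does not hold: it is the longer of the two. The finished ring has N1-C2 measuring 1.40 Å at the product end of the path and N9-C3 measuring 1.44 Å.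

How does the motion across the pass divide between the two? Of the stretching of the two forming bonds in the imaginary mode, N1-C2 makes up 56%.

How much bonding has arrived by then? The saddle point carries an N1-C2 bond order of 0.34 at the transition state and an N9-C3 bond order of 0.31, beside a C2-C3 bond order of 2.46. Their balance comes to a synchronicity of 1.00 at the transition state. At the transition state, N1-C2 and N9-C3 are about equally far along.

One question remains, the place of the saddle point on the path. The two forming bonds have made 30% of their change in bond order on average at the transition state. The blind forecast that the transition state would be central does not hold: the saddle point is early.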